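Take the step `COC(=O)[C:3]1=[CH:7][C@@H:11]2[C:5](=O)[O:2][C@H:1]1[C:9](SC)=[C:10]2C>>COC(=O)[c:3]1[cH:7][cH:11][c:10](C)[c:9](SC)[cH:1]1.O=[C:5]=[O:2]` and look at what sits beside the reacting atoms. C1 carries the lactone oxygen O2 and is joined to C3, which bears the ester group, and to C9, which bears the methylthio group. C11 carries the carbonyl carbon C5 and is joined to C7 and to C10, which bears a methyl group. Which bonds have to go? C1-O2 and C11-C5 break, so C5 and O2 leave as carbon dioxide, and the six carbons left behind end up as a benzene ring carrying the ester, methylthio and methyl groups.

The step drawn here, read from left to right, is a retro-Diels-Alder loss of carbon dioxide from the bicyclic adduct of a 2-pyrone and an alkyne.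

What would you guess from the structures alone? The forecaster reasoned that two sigma bonds must stretch on the way to the saddle point. It expected the transition state to hold a good share of what the new benzene ring brings. The forecaster expected the whole step to release energy, since the benzene ring and the two carbon-oxygen double bonds of the departing molecule should both pay for it.

So how high is the barrier? Fix the terms before you answer: energies are given in electronic energy at ωB97M-V/def2-TZVP//B3LYP-D3(BJ)/def2-SVP in the gas phase, unless something else is named, and a barrier is counted from the reactant at its lowest located minimum. For this saddle point you get a barrier in electronic energy above the reactant at its lowest located minimum at ωB97M-V/def2-TZVP//B3LYP-D3(BJ)/def2-SVP in the gas phase that comes to 20.0 kcal/mol. The blind forecast of 27.0 kcal/mol for the barrier in electronic energy above the reactant at its lowest located minimum at ωB97M-V/def2-TZVP//B3LYP-D3(BJ)/def2-SVP in the gas phase lies 7.0 kcal/mol over the calculated value.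

Is there a second place to start the count? Yes, and from there you have a barrier in electronic energy above the minimum at the reactant end of the path at ωB97M-V/def2-TZVP//B3LYP-D3(BJ)/def2-SVP in the gas phase that comes to 20.0 kcal/mol.

Now keep the same geometries and change the level. The barrier in electronic energy above the reactant at its lowest located minimum in the gas phase, always with the saddle point and the minima on both sides as optimised at B3LYP-D3(BJ)/def2-SVP, comes to 15.9 kcal/mol at B3LYP-D3(BJ)/def2-SVP, 20.3 kcal/mol at M06-2X/6-311+G(d,p), 17.9 kcal/mol at PBE0-D3(BJ)/def2-TZVP, 19.1 kcal/mol at ωB97X-D/def2-TZVP and 20.0 kcal/mol at ωB97M-V/def2-TZVP. What does each level do against the one that made the geometries? Go through them one at a time. First, set against B3LYP-D3(BJ)/def2-SVP, M06-2X/6-311+G(d,p)//B3LYP-D3(BJ)/def2-SVP raises the barrier, counted from the reactant at its lowest located minimum, by 4.4 kcal/mol, both in electronic energy in the gas phase. Next, set against B3LYP-D3(BJ)/def2-SVP, PBE0-D3(BJ)/def2-TZVP//B3LYP-D3(BJ)/def2-SVP raises the barrier, counted from the reactant at its lowest located minimum, by 2.0 kcal/mol, both in electronic energy in the gas phase. Lastly, set against B3LYP-D3(BJ)/def2-SVP, ωB97X-D/def2-TZVP//B3LYP-D3(BJ)/def2-SVP raises the barrier, counted from the reactant at its lowest located minimum, by 3.2 kcal/mol, both in electronic energy in the gas phase.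

Where does the step lead you? The path ends with a -45.9 kcal/mol reaction energy in electronic energy between the minima at the two ends of the path at ωB97M-V/def2-TZVP//B3LYP-D3(BJ)/def2-SVP in the gas phase. The calculation also has a -51.1 kcal/mol reaction energy in electronic energy between the minima at the two ends of the path at B3LYP-D3(BJ)/def2-SVP in the gas phase. The step further carries a -41.4 kcal/mol reaction energy in electronic energy between the separate, relaxed molecules of the two sides at ωB97M-V/def2-TZVP//B3LYP-D3(BJ)/def2-SVP in the gas phase. The blind forecast of -42.0 kcal/mol for the reaction energy in electronic energy between the separate, relaxed molecules of the two sides at ωB97M-V/def2-TZVP//B3LYP-D3(BJ)/def2-SVP in the gas phase lies 0.6 kcal/mol under the calculated value and counts as a hit.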